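`Br[C:4]#[N+:1][O-:6].O=C1C=C(Cl)C(=O)[CH:3]=[CH:7]1`

Five atoms make up the ring in which the bonds change: C4, N1 and O6 of one molecule, C3 and C7 of the other. The first molecule, `Br[C:4]#[N+:1][O-:6]`, is an open chain: bromine on C4, a triple bond from C4 to N1, and O6 on N1, with a formal positive charge on N1 and a formal negative charge on O6. Bromine is the one substituent on C4. The second molecule, `O=C1C=C(Cl)C(=O)[CH:3]=[CH:7]1`, is a benzoquinone bearing one chlorine. Its six-membered ring holds two carbonyl groups and two carbon-carbon double bonds. One of these double bonds joins C3 to C7; each of the two atoms carries one hydrogen and has a carbonyl carbon as its neighbour in the ring. The other double bond bears the chlorine, on the carbon attached to the carbonyl group next to C3. The chlorine-bearing carbon lies two bonds from C3 and three from C7.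

In the reaction, C4-C3 forms and O6-C7 forms, and these two new bonds close a ring. In the same step, C3-C7 drops to a single bond, and C4-N1, triple in the drawn reactant, stands as a double bond in the product. As drawn, no bond breaks. The product, `O=C1C=C(Cl)C(=O)[C@H:3]2[C:4](Br)=[N:1][O:6][C@@H:7]12`, is a fused bicycle: the new ring runs through C3, C4, N1, O6 and C7, and shares C3 and C7 with the old carbon ring. Bromine stays on C4. Chlorine stays on its ring carbon, in the one carbon-carbon double bond left in the old ring, and both carbonyl groups remain. C3 and C7 each keep their hydrogen.

As drawn, this reaction is a 1,3-dipolar cycloaddition of a nitrile oxide to an alkene; a card of that class is counted over 54 such reactions that we have computed ourselves, each with a path that joins its two ends; all of them pair a nitrile oxide with a doubly activated cyclic alkene; the same holds of this reaction, which is not one of them. Energies are electronic energies at ωB97M-V/def2-TZVP//B3LYP-D3(BJ)/def2-SVP in the gas phase; a barrier counts from the separated molecules. Eight of ten barriers of the card lie between 5.1 kcal/mol and 12.6 kcal/mol; the median, 7.4 kcal/mol, is the estimate for this reaction. The card's test on itself: each member is left out in turn and given the median of the others; the mean absolute error is 2.3 kcal/mol, and 56% of the estimates lie within two kcal/mol. Computed for this reaction itself, the barrier is 7.2 kcal/mol. Against the card's middle eight tenths this barrier lies inside the span. The estimate is 0.2 kcal/mol too high; this miss is smaller than the card's mean error, 2.3 kcal/mol. At the saddle point, for C4-C3 the card's middle eight tenths run from 2.11 Å to 2.24 Å; the median of all, 2.16 Å, is the estimate; the calculated length, 2.22 Å, lies 0.06 Å from it; for O6-C7 the card's middle eight tenths run from 2.20 Å to 2.38 Å; the median of all, 2.29 Å, is the estimate; the calculated length, 2.29 Å, lies 0.00 Å from it. Which of the two forming bonds is the longer, the estimate has right: O6-C7. The saddle point is early, judged by how far the bond changes have come.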